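In `CO[Si](OC)(OC)[C@H:3]1[CH:7]=[CH:6][CH2:4]1>>CO[Si](OC)(OC)/[CH:3]=[CH:7]\[CH:6]=[CH2:4]` the bonds to be made and broken all lie among four labelled carbons: C3, C7, C6 and C4.

As drawn, from left to right, this step is an electrocyclic ring opening of a cyclobutene.

What is the reactant? It is a cyclobutene with a trimethoxysilyl group on one ring carbon. The four-membered ring runs from C3 to C7, on to C6 and C4, and back to C3. C7 and C6 share the double bond of the ring and carry one hydrogen each. C4 is a methylene group. C3 bears one hydrogen and the silicon, and it is the one stereocentre of the molecule. The silicon carries three methoxy groups.

Which bond breaks? C3-C4 breaks. This is the ring bond that shares no atom with the double bond, and it joins the carbon bearing silicon to the methylene carbon. The ring opens at this point. No new link between atoms appears anywhere in the step.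

Which bonds change their order? C7-C6 drops to a single bond. C3-C7 rises to a double bond, and C6-C4 rises to a double bond.

What stays as it was? The carbon-silicon bond and all three methoxy groups stand on both sides of the reaction as drawn, and every hydrogen stays on its carbon.

What is new in the product? It is an open-chain diene with the silicon at one end of the four-carbon chain and a methylene group at the other. C3 is no longer a stereocentre: it now bears the silicon and its hydrogen on a double bond.

In this class one molecule passes through the saddle point; level, geometries and harmonic frequencies: B3LYP-D3(BJ)/def2-SVP, gas phase; both barriers count from the reactant at its lowest located minimum.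

Vibrations keep half a quantum each even at absolute zero: the zero-point energy; its change on the way to the saddle point goes into the barrier.

In electronic energy 31.8 kcal/mol, with zero-point energy 30.4 kcal/mol: this reaction's correction comes to -1.4 kcal/mol.

In the 208 reactions counted for this class the median correction is -1.8 kcal/mol, four in five from -2.1 kcal/mol to -1.6 kcal/mol.

For a further reaction of the class: its electronic barrier less 1.8 kcal/mol, margin 0.3 kcal/mol: enough in at least four of five counted reactions.

31.8 kcal/mol less 1.8 kcal/mol leaves 30.0 kcal/mol; computed: 30.4 kcal/mol; the gap, 0.4 kcal/mol, lies outside the margin.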